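I start with the drawing: `C1COC(/[CH:9]=[CH:1]/[CH2:4][SiH3:2])O1>>C1COC([C@@H:9]([SiH3:2])[CH:1]=[CH2:4])O1`. On the left, the silyl group, Si2, sits on the methylene carbon C4. C4 is joined to C1, and C1 carries a double bond to C9. C9 is bonded to a ring carbon that stands between two oxygens. That ring is five-membered. On the right, Si2 sits on C9, and C9 stays bonded to the same ring carbon. So Si2-C9 forms and Si2-C4 breaks. C4-C1 rises to a double bond. C1-C9 drops to a single bond.

The step drawn here, read from left to right, is a 1,3-silyl shift of an allylsilane.

I have my questions now. How high is the saddle point between these two ends? Does that height change with the kind of energy I quote? From which minimum do I count? Where does the step end up?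

I fix the convention first. Barriers are counted from the reactant at its lowest located minimum; unless something else is named they are given in electronic energy, in the gas phase, at ωB97M-V/def2-TZVP//B3LYP-D3(BJ)/def2-SVP.

I begin with the bare electronic energy. The calculation gives a barrier of 47.6 kcal/mol in electronic energy above the reactant at its lowest located minimum at ωB97M-V/def2-TZVP//B3LYP-D3(BJ)/def2-SVP in the gas phase.

Next comes the vibrational correction. Zero-point energy is the vibrational energy that a molecule retains even at absolute zero. Adding that term, I arrive at a barrier of 46.6 kcal/mol in electronic energy with zero-point energy above the reactant at its lowest located minimum at ωB97M-V/def2-TZVP//B3LYP-D3(BJ)/def2-SVP in the gas phase.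

I move on by one term. I write down a barrier of 46.1 kcal/mol in enthalpy above the reactant at its lowest located minimum at ωB97M-V/def2-TZVP//B3LYP-D3(BJ)/def2-SVP in the gas phase. Going from electronic energy to enthalpy at B3LYP-D3(BJ)/def2-SVP in the gas phase lowers the barrier, counted from the reactant at its lowest located minimum, by 1.5 kcal/mol.

Now I take free energy with harmonic modes. I note a barrier of 48.2 kcal/mol in free energy (harmonic, 1 atm) above the reactant at its lowest located minimum at ωB97M-V/def2-TZVP//B3LYP-D3(BJ)/def2-SVP in the gas phase. Going from electronic energy to free energy (harmonic, 1 atm) at B3LYP-D3(BJ)/def2-SVP in the gas phase moves the barrier, counted from the reactant at its lowest located minimum, by 0.6 kcal/mol, which counts as about the same.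

Then I change the treatment of the low modes. This step brings a barrier of 47.6 kcal/mol in free energy (low modes after Grimme, 1 atm) above the reactant at its lowest located minimum at ωB97M-V/def2-TZVP//B3LYP-D3(BJ)/def2-SVP in the gas phase.

The standard state comes next. With harmonic modes I have a barrier of 48.2 kcal/mol in free energy (harmonic, 1 M) above the reactant at its lowest located minimum at ωB97M-V/def2-TZVP//B3LYP-D3(BJ)/def2-SVP in the gas phase. With the low modes after Grimme I have a barrier of 47.6 kcal/mol in free energy (low modes after Grimme, 1 M) above the reactant at its lowest located minimum at ωB97M-V/def2-TZVP//B3LYP-D3(BJ)/def2-SVP in the gas phase.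

Now I turn to the zero of the count. So far every count has used the zero I named at the start. The minimum at the reactant end of the path is a starting point of its own. Counting from there, I get a barrier of 47.1 kcal/mol in electronic energy above the minimum at the reactant end of the path at ωB97M-V/def2-TZVP//B3LYP-D3(BJ)/def2-SVP in the gas phase.

Last, I ask where the step leads.

The step has a reaction energy of -0.2 kcal/mol in electronic energy between the minima at the two ends of the path at B3LYP-D3(BJ)/def2-SVP in the gas phase.

It also has a reaction energy of -0.2 kcal/mol in electronic energy between the minima at the two ends of the path at ωB97M-V/def2-TZVP//B3LYP-D3(BJ)/def2-SVP in the gas phase.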